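`C/[N+:2]([CH2-:7])=[CH:8]\C#N.C/[CH:4]=[CH:9]/C#N`

The bonds I have to make are C8-C4 and C7-C9, and nothing has to be cut outright, as this drawing of the step has it: `C/[N+:2]([CH2-:7])=[CH:8]\C#N.C/[CH:4]=[CH:9]/C#N>>C[N:2]1[CH2:7][C@@H:9](C#N)[C@H:4](C)[C@@H:8]1C#N`.

The step drawn here, read from left to right, is a 1,3-dipolar cycloaddition of an azomethine ylide to an alkene.

The first partner, `[CH2-:7]/[N+:2](C)=[CH:8]/C#N`, is the ylide: N2 carries the formal plus charge and a methyl group, C7 is a methylene end with the formal minus charge, and C8 is joined to N2 by a double bond and bears one hydrogen and a cyano group. The other partner, `C/[CH:4]=[CH:9]/C#N`, is a nitrile with a trans double bond between C4 and C9: C4 bears a methyl group and one hydrogen, C9 a cyano group and one hydrogen.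

The product, `C[C@H:4]1[C@H:9](C#N)[CH2:7][N:2](C)[C@H:8]1C#N`, is a pyrrolidine, a saturated five-membered ring of one nitrogen and four carbons, with no formal charges. Round the ring the atoms run N2, C7, C9, C4, C8. C4-C9 drops to a single bond in the product. The double bond between N2 and C8 is a single bond there as well. C8, C4 and C9 are the three stereocentres of the product, each drawn with a defined configuration, and C7 is a ring methylene between N2 and C9.

Reaction energies are differences between the separate, relaxed molecules of the two sides; one set of geometries, optimised at B3LYP-D3(BJ)/def2-SVP, serves both levels; the comparison is of electronic energies in the gas phase.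

From B3LYP/def2-SVP to B3LYP-D3(BJ)/def2-SVP this step's reaction energy goes from -45.5 kcal/mol to -53.9 kcal/mol, a shift of -8.4 kcal/mol.

In this class, with 449 steps counted, the median shift is -8.0 kcal/mol and eight of ten fall between -9.3 kcal/mol and -6.5 kcal/mol; this step is among those counted and lies inside that span.

As to a further step of the class, take 8.0 kcal/mol off the value at B3LYP/def2-SVP, and the result estimates its reaction energy at B3LYP-D3(BJ)/def2-SVP, allowing 1.5 kcal/mol, as far as that span reaches from the median; the margin is on the shift between the two levels alone, not on how accurate either level is.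

This step by the rule: -45.5 kcal/mol less 8.0 kcal/mol comes to -53.5 kcal/mol; at B3LYP-D3(BJ)/def2-SVP the calculation gives -53.9 kcal/mol; 0.4 kcal/mol apart, inside the margin. This step's reaction energy is better taken from ωB97M-V/def2-TZVP, which on the same geometries gives -62.6 kcal/mol.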